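What could the forecaster see? Only this: `C[C:4](C)([OH:1])[C@:2](C)(O)[CH:7]=O>>C[C:4](C)=[C:2](C)O.O=[CH:7][OH:1]`, the list of bonds that change, the level and the medium. What stayed hidden was every number of the calculation: each height, each distance, each bond order.

Read off the drawing, C4 bears two methyl groups and the hydroxyl oxygen O1. Its neighbour C2 bears a methyl group, a second hydroxyl group and the aldehyde carbon C7. On the right of the arrow O1 is bonded to C7 in formic acid, and C2 and C4 are joined by a double bond in the enol. So C7-O1 forms, C2-C7 breaks, C4-O1 breaks, and C2-C4 rises to a double bond. The reacting atoms O1, C4, C2 and C7 make a ring of four atoms at the transition state.

The forecaster reasoned that so tight a four-membered arrangement would be intrinsically costly. It expected the substituents to soften that cost. The two methyl groups on C4 should support tertiary cation character as O1 departs. The hydroxyl lone pair on C2 should stabilise the forming double bond. As a carbonyl carbon, C7 should begin to bond to O1 and draw electron density from the breaking C2-C7 bond. The forecaster concluded that the barrier would stay under that of an unassisted four-center shift. For the geometry, it expected both breaking bonds to be stretched to a comparable degree. The forecaster reasoned that bonds would break and form in balance, with no bias toward either end of the path. The forecaster concluded that the transition state would be central.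

Those are expectations, and each needs a number before anyone may lean on it. A height needs a convention: unless something else is named, an energy here is an electronic energy at M06-2X/def2-TZVP on geometries from B3LYP-D3(BJ)/def2-SVP in the gas phase, and a barrier is counted from the minimum at the reactant end of the path.

How high is the climb over this ring of four atoms? The calculation gives a 58.3 kcal/mol barrier in electronic energy above the minimum at the reactant end of the path at M06-2X/def2-TZVP//B3LYP-D3(BJ)/def2-SVP in the gas phase. The blind forecast of 42.0 kcal/mol for the barrier in electronic energy above the minimum at the reactant end of the path at M06-2X/def2-TZVP//B3LYP-D3(BJ)/def2-SVP in the gas phase was 16.3 kcal/mol too low. And the balance of the step? It comes to a -4.6 kcal/mol reaction energy in electronic energy between the minima at the two ends of the path at M06-2X/def2-TZVP//B3LYP-D3(BJ)/def2-SVP in the gas phase.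

Now the distances, beginning with the carbon-carbon bond that has to go. The optimised structures take it from a C2-C7 distance of 1.54 Å at the reactant end of the path to a C2-C7 distance of 1.71 Å at the transition state. The forecast of 2.05 Å for C2-C7 was 0.34 Å too long.

The tie between oxygen and C4 is the other breaking bond to test. Here the calculation has a C4-O1 distance of 1.43 Å at the reactant end of the path and then a C4-O1 distance of 2.03 Å at the transition state. On this bond, the forecast of 1.95 Å for C4-O1 was 0.08 Å too short, which counts as a hit. The two breaking bonds, though, are stretched less evenly than the forecaster expected, C4-O1 more than C2-C7.

What of the bond that O1 must make? The computed path has a C7-O1 distance of 1.60 Å and a C7-O1 distance of 1.33 Å at the product end of the path.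

Distances leave a further question open, and answering it takes a second measure: by bond order is meant the Wiberg bond order in the IAO basis, by charge the IAO charge, at B3LYP-D3(BJ)/def2-SVP. The calculation has C7-O1 with a bond order of 0.64 at the transition state, C2-C7 with a bond order of 0.66 and C4-O1 with a bond order of 0.31. For the pair that ends doubly bonded, it finds C2-C4 with a bond order of 1.13.

How far has each bond come from where it started? C4-O1 has made 68% of its change in bond order; C7-O1 has made 55% of its change in bond order. C2-C7 has made 28% of its change in bond order. Which changes come soonest along the way? Along the path C4-O1 changes before C2-C7, and along the path C7-O1 changes before C2-C7. Is there any halt on the way? The path runs in one stage, with a synchronicity of 0.78 at the transition state. The three forming and breaking bonds have made 50% of their change in bond order on average at the transition state.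

Where, then, does the structure lie between the two ends? The blind forecast that the transition state would be central holds: this is a central transition state.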